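Which bonds have to be made and broken in `Cl[C:1]#[CH:3].C[B:6](Cl)[Cl:4]>>C[B:6](Cl)/[C:1](Cl)=[CH:3]\[Cl:4]`? C1-B6 and C3-Cl4 form, and B6-Cl4 breaks.

As drawn, from left to right, this step is a haloboration of an alkyne, boron and the halogen adding to one side over four centres.

What are the two molecules? `[CH:3]#[C:1]Cl` is chloroacetylene, a terminal alkyne: C1 bears a chlorine, C3 bears a hydrogen, and C1-C3 is a triple bond. `C[B:6](Cl)[Cl:4]` is methylboron dichloride: B6 has three neighbours, a methyl group and two chlorines, and Cl4 is one of those chlorines.

What is new in the product? C1-C3 is a double bond there. C1 bears B6 beside its chlorine, and C3 bears Cl4 beside its hydrogen. B6 now carries the methyl group and one chlorine.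

Geometries from B3LYP-D3(BJ)/def2-SVP; on them electronic energies in the gas phase, barriers from the separated molecules.

The barrier of this step: 18.8 kcal/mol at B3LYP-D3(BJ)/def2-SVP; 22.5 kcal/mol at ωB97M-V/def2-TZVP; the move, +3.7 kcal/mol.

Over 53 steps of the class, computed alike, that change has a median of +4.2 kcal/mol; its middle eight tenths run from +2.6 kcal/mol to +4.9 kcal/mol: this step lies inside that span.

What carries over to a next step computed alike is the barrier at B3LYP-D3(BJ)/def2-SVP plus the class's median, with an allowance of 1.6 kcal/mol, as an estimate of the barrier at ωB97M-V/def2-TZVP: eight of ten or more of the counted steps lay inside.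

Left as it stands, this step's 18.8 kcal/mol at B3LYP-D3(BJ)/def2-SVP lies 3.7 kcal/mol from its barrier at ωB97M-V/def2-TZVP; adding the median gives 23.0 kcal/mol and leaves 0.5 kcal/mol: within the allowance.

None of the 53 steps counted is this step.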